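Question: how far along its path does the saddle point of this step lie, how does that go with the reaction energy, and does this step go with its class?

At the reactant end of the path, where every bond still stands as drawn, the molecule is `c1ccc([C:4]([O:5][CH2:3][CH:6]=[CH2:1])=[S:8])cc1`. The other end of the path is `c1ccc([C:4](=[O:5])[S:8][CH2:1][CH:6]=[CH2:3])cc1`. The step drawn here, read from left to right, is a concerted [3,3] rearrangement of an O-allylic thiono compound to the S-allylic thiolo compound.

Take the reactant atom by atom. C4 carries a phenyl group, a single bond to O5 and a double bond to S8. S8 is bonded to C4 alone. O5 links C4 to the allyl chain, which runs from C3 through C6 to C1. C3 is a methylene carbon bonded to O5 and C6. C6 carries one hydrogen and a double bond to C1. C1 is the methylene end of the chain, with two hydrogens. The chain bears hydrogen at each of its three carbons and carries no further substituent. The phenyl group stands directly on C4, inside the set of reacting atoms, and O5 and S8 bear nothing beyond the bonds named here.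

Now compare the two ends. One bond forms and one breaks. S8-C1 forms, joining the sulfur atom to the methylene end of the chain. O5-C3 breaks, and the oxygen atom parts from the other methylene carbon. The drawn structures also show a shift of double bonds. C4-O5 rises to a double bond, and S8-C4 drops to a single bond. C3-C6 rises to a double bond, and C6-C1 drops to a single bond. In the product, then, C4 carries the phenyl group, a double bond to O5 and a single bond to S8. The allyl chain hangs on S8 through C1, and C3 is the methylene end of the new carbon-carbon double bond.

At the saddle point the reacting atoms S8, C4, O5, C3, C6 and C1 form a ring of six atoms. Its shape is a boat: the six atoms lie roughly as in the boat form of cyclohexane.

At B3LYP-D3(BJ)/def2-SVP in the gas phase: electronic energies, counted from the minimum at the reactant end of the path; a bond's progress is the share made of its change in Wiberg bond order between the path's two ends. The barrier comes to 27.5 kcal/mol, the reaction energy to -11.3 kcal/mol. The saddle point has S8-C1 at 2.54 Å (bond order 0.33) and O5-C3 at 1.89 Å (bond order 0.43). There the two forming and breaking bonds have come 43% of their way on the mean; in its class, 205 steps computed alike, the median is 42% and eight of ten lie between 40% and 44%: this step lies at the upper edge of that span, within a point of its end. Up to a reaction energy of -11.7 kcal/mol, their median, these steps make up the more downhill half, with saddle points at a median of 41%; the other half at 43%: 2 points apart, the more downhill half the less far along, but step by step the tie is weak (a correlation of +0.47 between reaction energy and progress; under +0.50): in this class the two halves do not part clearly; this step is of the less downhill half. Beside two other classes computed alike, from the most downhill on, each with its median reaction energy and the median of how far the bonds have come at its saddle points: 179 steps of the kind an epoxidation of an alkene by a peracid (the Prilezhaev reaction): -53.6 kcal/mol, 27%; this step's own class, 205 steps: -11.7 kcal/mol, 42%; 35 steps of the kind a 1,5-shift of an acyl group from oxygen to nitrogen: -6.4 kcal/mol, 37%. Of every 100 steps of this step's class 0 have the bond in S8-C1's place further along at the saddle point, 77 the one in O5-C3's place, and in 23 the two are level or no call can be made; in this step O5-C3 is the further along. Eight of ten or more of the steps of this step's class keep within 2 points of its median; allow for as much on a next step of the class.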